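Every path here starts from the same two molecules: the diene `C/[CH:4]=[CH:9]/[CH:6]=[CH:8]/CO`, which carries a methyl group on C4 and a hydroxymethyl group on C8, and the dienophile `CNC(=O)[CH:7]=[CH2:2]`, which carries a methylcarbamoyl group on C7 and has C2 as its methylene end. Two bonds form on each path. What differs is which ends meet and by which name the approach goes. Path 1 and path 2 join C4 to C2 and C8 to C7; path 2 is drawn as `C/[CH:4]=[CH:9]/[CH:6]=[CH:8]/CO.CNC(=O)[CH:7]=[CH2:2]>>CNC(=O)[C@@H:7]1[C@@H:8](CO)[CH:6]=[CH:9][C@@H:4](C)[CH2:2]1`. Path 3 and path 4 join C4 to C7 and C8 to C2; path 4 is drawn as `C/[CH:4]=[CH:9]/[CH:6]=[CH:8]/CO.CNC(=O)[CH:7]=[CH2:2]>>CNC(=O)[C@@H:7]1[C@@H:4](C)[CH:9]=[CH:6][C@@H:8](CO)[CH2:2]1`. Within each pairing the two paths differ in name and in the stereocentres of the product: path 1 and path 3 are endo, path 2 and path 4 are exo, with the methylcarbamoyl group as the reference. In each product C9-C6 rises to a double bond, while C4-C9, C6-C8 and C2-C7 each drop to a single bond.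

Before anything can be claimed about these paths, the terms need fixing: charges are IAO charges and bond orders are Wiberg bond orders in the IAO basis, at B3LYP-D3(BJ)/def2-SVP. Three things then have to be known. How far has each new bond come at each transition state? What charges do the dienophile's two carbons carry there? How high is each barrier?

At each transition state the reacting atoms form a ring of six atoms. Are its two new bonds equal in length? Take path 2, the exo path with C4 meeting C2. C4-C2 at the transition state of path 2, 2.13 Å, is shorter than C8-C7, 2.39 Å. The dienophile's carbons carry a charge of -0.25 e on C2 at the transition state of path 2 and a charge of -0.20 e on C7. Path 1 keeps that pairing under the name endo. C4-C2 at the transition state of path 1, 2.08 Å, is shorter than C8-C7, 2.46 Å. Its dienophile carbons carry a charge of -0.24 e on C2 at the transition state of path 1 and a charge of -0.22 e on C7. Now the other pairing, where C4 meets C7, with the endo path 3. C4-C7 at the transition state of path 3, 2.38 Å, is longer than C8-C2, 2.13 Å. Here the dienophile carbons carry a charge of -0.20 e on C7 at the transition state of path 3 and a charge of -0.25 e on C2. That leaves path 4, the exo path of this pairing. C8-C2 at the transition state of path 4, 2.04 Å, is shorter than C4-C7, 2.48 Å. Its dienophile carbons carry a charge of -0.23 e on C7 at the transition state of path 4 and a charge of -0.23 e on C2.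

Distances are one thing and energies another, and the height of each barrier has yet to be brought. For these, energies are given in electronic energy at ωB97M-V/def2-TZVP//B3LYP-D3(BJ)/def2-SVP in the gas phase and a barrier is counted from the separated molecules, unless something else is named. In rising order of the barrier in electronic energy above the separated molecules at ωB97M-V/def2-TZVP//B3LYP-D3(BJ)/def2-SVP in the gas phase: path 1, 15.4 kcal/mol; path 3, 16.5 kcal/mol, and path 2, 16.8 kcal/mol, and path 4, 16.9 kcal/mol, about the same.

Which gaps can be named exactly? Path 1 is favoured over path 3, of the paths computed, and the barrier in electronic energy above the separated molecules at ωB97M-V/def2-TZVP//B3LYP-D3(BJ)/def2-SVP in the gas phase of path 3 lies 1.1 kcal/mol above that of path 1. Within the first pairing, the barrier in electronic energy above the separated molecules at ωB97M-V/def2-TZVP//B3LYP-D3(BJ)/def2-SVP in the gas phase of path 2 lies 1.4 kcal/mol above that of path 1. Across both pairing and name, the barrier in electronic energy above the separated molecules at ωB97M-V/def2-TZVP//B3LYP-D3(BJ)/def2-SVP in the gas phase of path 1 lies 1.5 kcal/mol below that of path 4.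

What, then, can be said of the transition states themselves? A sceptic asks of each new bond how far it has come. For the endo path with C4 meeting C2, C4-C2 is further along than C8-C7 at the transition state of path 1. For the exo path with C4 meeting C7, the answer is that at the transition state of path 4, C4-C7 is less advanced than C8-C2. And where along the path do these saddle points stand? The transition state is early in all four paths.

One quantity remains to be known: the energy between the two sides of each path. The calculation has a reaction energy on path 2 of -46.7 kcal/mol in electronic energy between the separate, relaxed molecules of the two sides at ωB97M-V/def2-TZVP//B3LYP-D3(BJ)/def2-SVP in the gas phase. Next comes a reaction energy on path 1 of -47.1 kcal/mol in electronic energy between the separate, relaxed molecules of the two sides at ωB97M-V/def2-TZVP//B3LYP-D3(BJ)/def2-SVP in the gas phase. Then comes a reaction energy on path 3 of -42.9 kcal/mol in electronic energy between the separate, relaxed molecules of the two sides at ωB97M-V/def2-TZVP//B3LYP-D3(BJ)/def2-SVP in the gas phase. Beside these stands a reaction energy on path 4 of -45.8 kcal/mol in electronic energy between the separate, relaxed molecules of the two sides at ωB97M-V/def2-TZVP//B3LYP-D3(BJ)/def2-SVP in the gas phase.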